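One drawing to start from: `CC(=O)OCc1ccc([CH2:1][c:6]2[n:2][o:7][c:4](=O)[o:3]2)cc1>>CC(=O)OCc1ccc([CH2:1][N:2]=[C:6]=[O:3])cc1.O=[C:4]=[O:7]`. The forecaster's first thought was that this ring would fall apart in a single event, with the benzyl carbon moving from C6 onto N2. The step drawn here, read from left to right, is a loss of carbon dioxide from a dioxazolone to an isocyanate (the Lossen type).

A synthetic chemist reads the drawing like this. The reactant holds a five-membered ring made of two oxygens, one nitrogen and two carbons. C6 carries the benzyl carbon C1, N2 sits between C6 and O7, and C4 is the carbonyl carbon between O7 and O3. At the other end of the benzene ring, para to C1, stands the ester group, and it takes no part in the change as drawn. C1-N2 forms, and C1-C6, N2-O7 and C4-O3 break. C6-O3 rises to a double bond in the isocyanate, and O7-C4 rises to a double bond in carbon dioxide.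

The forecaster reasoned that several bonds must loosen at once and that C1 must bridge C6 and N2, which should cost energy. It thought the benzyl group a fairly good group to migrate, and it judged the remote para substituent to change next to nothing. From these points the forecaster inferred a figure for the barrier. The forecaster pictured C1-C6 stretched well past its normal length as C1 slides toward N2. It thought C4-O3 should lengthen only after the ring begins to open, and that this bond would be less stretched. The forecaster concluded that the bond changes should be partly developed at the saddle point and that the product end would come only after further relaxation, so the transition state should be central.

How high is the step, how stretched are these bonds, and where does the saddle point sit? Now the calculation. What follows is free energy (harmonic, 1 atm) at ωB97M-V/def2-TZVP on geometries from B3LYP-D3(BJ)/def2-SVP in the gas phase wherever nothing else is named, with each barrier counted from the minimum at the reactant end of the path.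

For the height of the step, the barrier in free energy (harmonic, 1 atm) above the minimum at the reactant end of the path in the gas phase, always with the saddle point and the minima on both sides as optimised at B3LYP-D3(BJ)/def2-SVP, comes to 33.3 kcal/mol at B3LYP-D3(BJ)/def2-SVP, 41.5 kcal/mol at M06-2X/def2-TZVP, 36.0 kcal/mol at ωB97X-D/6-311+G(d,p), 41.2 kcal/mol at ωB97X-D/def2-SVP and 37.8 kcal/mol at ωB97M-V/def2-TZVP. The blind forecast of 34.0 kcal/mol for the barrier in free energy (harmonic, 1 atm) above the minimum at the reactant end of the path at ωB97M-V/def2-TZVP//B3LYP-D3(BJ)/def2-SVP in the gas phase lies 3.8 kcal/mol under the calculated value. Across the whole step the calculation has a reaction energy in free energy (harmonic, 1 atm) between the minima at the two ends of the path at ωB97M-V/def2-TZVP//B3LYP-D3(BJ)/def2-SVP in the gas phase that comes to -44.6 kcal/mol. Two checks come next. Going from the gas phase to the SMD (solvation model based on density) continuum model of acetonitrile at B3LYP-D3(BJ)/def2-SVP, in electronic energy, raises the barrier, counted from the minimum at the reactant end of the path, by 1.2 kcal/mol. Going from the gas phase to the SMD (solvation model based on density) continuum model of toluene at B3LYP-D3(BJ)/def2-SVP, in electronic energy, moves the barrier, counted from the minimum at the reactant end of the path, by 0.7 kcal/mol, which counts as about the same.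

Now the geometry. The saddle point is a true one, with a single imaginary frequency of 417i cm-1. Take the benzyl arm, with C1-C6 measuring 1.49 Å at the reactant end of the path and C1-C6 measuring 1.58 Å at the transition state. The forecast of 2.00 Å for C1-C6 is 0.42 Å longer than the calculated value. The ring bond that frees carbon dioxide comes with C4-O3 measuring 1.39 Å at the reactant end of the path and C4-O3 measuring 2.16 Å at the transition state. The forecast of 1.60 Å for C4-O3 is 0.56 Å shorter than the calculated value. The nitrogen-oxygen bond has N2-O7 measuring 1.41 Å at the reactant end of the path and N2-O7 measuring 1.93 Å at the transition state. The new bond to nitrogen has C1-N2 measuring 2.23 Å and C1-N2 measuring 1.45 Å at the product end of the path.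

The motion across the saddle point can be divided among these bonds. N2-O7 makes up 46% of the stretching of the four forming and breaking bonds in the imaginary mode, and C4-O3 makes up 39% of the stretching of the four forming and breaking bonds in the imaginary mode. C1-N2 makes up 11% of the stretching of the four forming and breaking bonds in the imaginary mode, and C1-C6 makes up 4% of the stretching of the four forming and breaking bonds in the imaginary mode.

Lengths are one measure, and electrons give a second. Bond orders are Wiberg bond orders in the IAO basis and charges are IAO charges, at B3LYP-D3(BJ)/def2-SVP. The benzyl carbon's two bonds stand at a C1-C6 bond order of 0.80 at the transition state and a C1-N2 bond order of 0.13. The bond order of C4-O3 at the transition state, 0.18, is smaller than that of N2-O7, 0.35. The two bonds that end up double appear as a C6-O3 bond order of 1.51 at the transition state and an O7-C4 bond order of 1.68. Among the ring atoms, the calculation has O3 with a charge of -0.30 e at the reactant end of the path and O3 with a charge of -0.48 e at the transition state. The other ring oxygen shows O7 with a charge of -0.22 e at the reactant end of the path and O7 with a charge of -0.30 e at the transition state.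

That leaves the position of the saddle point on the path. C1-N2 has made 12% of its change in bond order, and C1-C6 has made 21% of its change in bond order. N2-O7 has made 65% of its change in bond order, and C4-O3 has made 81% of its change in bond order. The four forming and breaking bonds have made 45% of their change in bond order on average, with a synchronicity of 0.58 at the transition state. The blind forecast that the transition state would be central holds: this is a central transition state.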